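`O=[C:3]1[CH2:4]/[C:6](=C\c2ncco2)[O:1]1`

The bonds at issue, C4-C6 and C3-O1, are both ring bonds of the reactant on the left of `O=[C:3]1[CH2:4]/[C:6](=C\c2ncco2)[O:1]1>>O=[C:3]=[CH2:4].C(c1ncco1)=[C:6]=[O:1]`. As drawn, from left to right, this step is a [2+2] cycloreversion of a 4-alkylidene beta-lactone to two ketenes. The reactant `O=[C:3]1[CH2:4]/[C:6](=C\c2ncco2)[O:1]1` has a four-membered ring of C3, C4, C6 and O1. C3 is the lactone carbonyl carbon and bears an exocyclic oxygen. C4 is a methylene carbon between C3 and C6, and O1 is the ring oxygen, bonded to both C3 and C6. C6 carries an exocyclic double bond to a carbon with one hydrogen and an oxazole ring, attached through the ring carbon between the oxazole nitrogen and oxygen. On the product side C4-C6 and C3-O1 are gone, and no new pair of atoms is joined. One product, `[CH2:4]=[C:3]=O`, is the unsubstituted ketene: it holds C3 with its exocyclic oxygen and C4 with its two hydrogens, and C4-C3 rises to a double bond. The other, `[O:1]=[C:6]=Cc1ncco1`, is the ketene that bears the oxazole ring: it holds C6 and O1, and O1-C6 rises to a double bond. Both levels are run on one set of geometries, from B3LYP-D3(BJ)/def2-SVP; a reaction energy is the difference between the separate, relaxed molecules of the two sides; the energies are electronic, in the gas phase. This step's reaction energy is 26.7 kcal/mol at B3LYP/def2-SVP and 30.3 kcal/mol at B3LYP-D3(BJ)/def2-SVP: the reaction energy shifts by +3.6 kcal/mol. In this class, with 54 steps counted, the same change of level shifts the reaction energy by +3.9 kcal/mol in the median, by +3.2 kcal/mol to +5.5 kcal/mol in eight of ten; this step is among those counted and lies inside that span. With a further step of this class in hand, add 3.9 kcal/mol to the value at B3LYP/def2-SVP, and the result estimates that step's reaction energy at B3LYP-D3(BJ)/def2-SVP; 1.6 kcal/mol is the margin, that span's farthest reach from its median; it is the shift's spread that the margin measures: how near either level comes to the true value is another matter. This step by the rule: 26.7 kcal/mol plus 3.9 kcal/mol comes to 30.6 kcal/mol, against 30.3 kcal/mol at B3LYP-D3(BJ)/def2-SVP; the two values lie 0.3 kcal/mol apart, inside the margin.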